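`C[C:6]#[N+:8][C-:2](F)[CH:1]=[CH2:3]>>C[C:6]1=[N:8][C:2](F)=[CH:1][CH2:3]1`

`C[C:6]#[N+:8][C-:2](Cl)[CH:1]=[CH2:3]>>C[C:6]1=[N:8][C:2](Cl)=[CH:1][CH2:3]1`

The pair shown is made of two reactions of a single class: each time, from left to right as drawn, a 1,5-electrocyclisation of a C-vinyl nitrile ylide.

The single change between the two is the group on C2: the fluoro member carries fluorine there, the chloro member chlorine. On the left-hand side of each reaction stands an open chain: C6, bearing a methyl group, is triple-bonded to N8, N8 is bonded to C2, and C2 is bonded to C1 of a vinyl group ending in C3. N8 has a formal positive charge and C2 a formal negative one. On the right-hand side stands an uncharged five-membered ring of C6, N8, C2, C1 and C3. The new bond is C6-C3, which closes the ring. C2-C1 rises to a double bond, and C1-C3 drops to a single bond. The triple bond of the left-hand side is gone, and a double bond joins the same two atoms on the right. The halogen stands on C2 on both sides: on an atom whose bond to C1 changes, and one atom removed from each end of the new bond.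

One definition serves both members: right-hand side less left-hand side, taken between the reactant and the product, each at its lowest located minimum; reactants and products keep the structures optimised at B3LYP-D3(BJ)/def2-SVP, at whichever level their energy is computed; what is compared throughout is the electronic reaction energy in the gas phase; a difference of 1.0 kcal/mol or less is too close to call; above that, the lower reaction energy is the more negative or less positive one.

At B3LYP/def2-SVP, -43.5 kcal/mol is computed as the reaction energy of the fluoro member, -40.9 kcal/mol as that of the chloro member, so that the fluoro member lies 2.6 kcal/mol lower.

The fluoro member's reaction energy at B3LYP-D3(BJ)/def2-SVP amounts to -45.0 kcal/mol, the chloro member's to -41.9 kcal/mol: a difference of 3.1 kcal/mol, and the fluoro member lies lower.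

The chloro member's reaction energy less the fluoro member's equals the energy of an exchange on paper, in which the chloro member's reaction runs forwards and the fluoro member's backwards.

From B3LYP/def2-SVP to B3LYP-D3(BJ)/def2-SVP, -1.5 kcal/mol is the shift of the fluoro member's reaction energy and -1.0 kcal/mol that of the chloro member's: the difference goes from +2.6 kcal/mol to +3.1 kcal/mol, a change of 0.5 kcal/mol.

Within the class (121 counted pairs from 108 reactions), the median shift of a reaction energy is 0.9 kcal/mol in size, the median change of a difference 0.5 kcal/mol; eight in ten differences change by 0.9 kcal/mol or less; a lower member is named at B3LYP/def2-SVP in 87 pairs; at B3LYP-D3(BJ)/def2-SVP that member stays lower in 78, gives way in none, and the call is too close in 9; this pair was itself counted for the class.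

For a pair of the class that was not counted, take the difference at B3LYP-D3(BJ)/def2-SVP to be its value at B3LYP/def2-SVP: within 0.9 kcal/mol of that value eight times out of ten; of the 87 ranked pairs the ranking survives in 78; a difference changes by 0.5 kcal/mol in the median, a reaction energy on its own shifts by 0.9 kcal/mol: more, though not twice as much; the 0.9 kcal/mol reflects how the differences scatter, not how accurate either level is.

Carried over unchanged, this pair's difference would be off by 0.5 kcal/mol, within the 0.9 kcal/mol allowed; and the fluoro member keeps the lower reaction energy from B3LYP/def2-SVP to B3LYP-D3(BJ)/def2-SVP.

How often such an estimate holds was counted on some computed cases of the class; for further cases it may hold less often.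

With the geometries unchanged, a better level, ωB97M-V/def2-TZVP, gives reaction energies of -53.9 kcal/mol for the fluoro member and -52.0 kcal/mol for the chloro member.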